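In `O=[C:7]1[O:1][CH2:6][C@@H:2]1Cl>>O=[C:7]=[O:1].Cl[CH:2]=[CH2:6]`, C2-C7 and C6-O1 are the bonds that break, while C2-C6 and O1-C7 rise to double bonds. As drawn, from left to right, this step is a loss of carbon dioxide from a beta-lactone ([2+2] cycloreversion to an alkene). The reactant `O=[C:7]1[O:1][CH2:6][C@@H:2]1Cl` is a four-membered cyclic ester. C7 is its carbonyl carbon, bonded to O1, to C2 and to an oxygen outside the ring. C2 carries a chlorine and one hydrogen and is the one stereocentre of the molecule, drawn with a defined configuration. C6 is a methylene carbon, bonded to both C2 and O1. The product side consists of two separate molecules. Carbon dioxide `O=[C:7]=[O:1]` has C7 between O1 and the carbonyl oxygen of the reactant. The alkene `Cl[CH:2]=[CH2:6]` has a chlorine and one hydrogen on C2 and two hydrogens on C6. In this alkene, C2 is no longer a stereocentre. Electronic energies in the gas phase are used throughout; both levels are run on one set of geometries, from B3LYP-D3(BJ)/def2-SVP; each reaction energy is taken between the separate, relaxed molecules of the two sides. The reaction energy of this step is -17.9 kcal/mol at B3LYP/def2-SVP, -14.8 kcal/mol at B3LYP-D3(BJ)/def2-SVP, a shift of +3.1 kcal/mol. In this class, with 172 steps counted, shifts run from +3.4 kcal/mol to +4.8 kcal/mol in eight cases of ten, with a median of +4.2 kcal/mol; this step is among those counted and lies under that span. On a further step of the class, the reaction energy at B3LYP-D3(BJ)/def2-SVP is estimated as the one at B3LYP/def2-SVP plus 4.2 kcal/mol; 0.8 kcal/mol is the margin, that span's farthest reach from its median; the margin is on the shift between the two levels alone, not on how accurate either level is. Applied to this step, the rule turns -17.9 kcal/mol into -13.7 kcal/mol (plus 4.2 kcal/mol); at B3LYP-D3(BJ)/def2-SVP the calculation gives -14.8 kcal/mol, 1.1 kcal/mol away, outside the margin.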